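The question is how high the barrier of the step `C[N+:1](=[CH2:8])[N-:9]C(=O)C(F)(F)F.OC[C:5]#[CH:7]>>C[N:1]1[CH2:8][C:5](CO)=[CH:7][N:9]1C(=O)C(F)(F)F` stands, and which of its several possible numbers answers that.

In `[CH2:8]=[N+:1](C)[N-:9]C(=O)C(F)(F)F` the nitrogen N1 carries a methyl group and the formal positive charge and is double-bonded to the methylene end C8. Its neighbour N9 bears the trifluoroacetyl group and the formal negative charge. In `[CH:7]#[C:5]CO` the hydroxymethyl group sits on the internal alkyne carbon C5, and C7 is the terminal carbon with its hydrogen. The step drawn here, read from left to right, is a 1,3-dipolar cycloaddition of an azomethine imine to an alkyne. Two bonds form, C8-C5 and N9-C7. C8-N1 drops to a single bond, and C5-C7 drops to a double bond. The product `CN1CC(CO)=CN1C(=O)C(F)(F)F` holds a five-membered ring.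

The forecaster reasoned that the alkyne lacked an activating group and that the step should be accessible but not fast. It expected earlier carbon-carbon bond formation to lower the barrier a bit. The forecaster reasoned that exchanging the triple bond and the dipole for two new bonds and a ring double bond should be exothermic. It also expected delocalization in the ring to add further stabilization.

One saddle point carries several correct numbers, and the answer goes through them in turn. Here the level is ωB97M-V/def2-TZVP//B3LYP-D3(BJ)/def2-SVP in the gas phase, energies are told in electronic energy and a barrier is measured from the separated molecules, save where something else is named. The calculation finds a barrier of 11.0 kcal/mol at ωB97M-V/def2-TZVP//B3LYP-D3(BJ)/def2-SVP in the gas phase, in electronic energy, above the separated molecules. Concerning that number, the blind forecast of 21.0 kcal/mol for the barrier in electronic energy above the separated molecules at ωB97M-V/def2-TZVP//B3LYP-D3(BJ)/def2-SVP in the gas phase turned out 10.0 kcal/mol too high.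

Next on the ladder stands a barrier of 12.2 kcal/mol at ωB97M-V/def2-TZVP//B3LYP-D3(BJ)/def2-SVP in the gas phase, in electronic energy with zero-point energy, above the separated molecules. Then comes a barrier of 11.8 kcal/mol at ωB97M-V/def2-TZVP//B3LYP-D3(BJ)/def2-SVP in the gas phase, in enthalpy, above the separated molecules.

The quantity that fixes the rate constant in transition-state theory is the gap between the saddle point and the starting molecules. The plainest treatment of it gives a barrier of 25.1 kcal/mol at ωB97M-V/def2-TZVP//B3LYP-D3(BJ)/def2-SVP in the gas phase, in free energy (harmonic, 1 atm), above the separated molecules. A different handling of the low modes leads to a barrier of 25.6 kcal/mol at ωB97M-V/def2-TZVP//B3LYP-D3(BJ)/def2-SVP in the gas phase, in free energy (low modes after Grimme, 1 atm), above the separated molecules. A change of standard state brings a barrier of 23.2 kcal/mol at ωB97M-V/def2-TZVP//B3LYP-D3(BJ)/def2-SVP in the gas phase, in free energy (harmonic, 1 M), above the separated molecules and, with the low modes handled as before, a barrier of 23.7 kcal/mol at ωB97M-V/def2-TZVP//B3LYP-D3(BJ)/def2-SVP in the gas phase, in free energy (low modes after Grimme, 1 M), above the separated molecules.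

Beyond the saddle point lies the product. The path closes with a -56.4 kcal/mol reaction energy at ωB97M-V/def2-TZVP//B3LYP-D3(BJ)/def2-SVP in the gas phase, in electronic energy, between the minima at the two ends of the path. The geometry's own method gives a -56.0 kcal/mol reaction energy at B3LYP-D3(BJ)/def2-SVP in the gas phase, in electronic energy, between the minima at the two ends of the path. The third figure is a -59.9 kcal/mol reaction energy at ωB97M-V/def2-TZVP//B3LYP-D3(BJ)/def2-SVP in the gas phase, in electronic energy, between the separate, relaxed molecules of the two sides. The blind forecast of -52.0 kcal/mol for the reaction energy in electronic energy between the separate, relaxed molecules of the two sides at ωB97M-V/def2-TZVP//B3LYP-D3(BJ)/def2-SVP in the gas phase turned out 7.9 kcal/mol too high.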